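How high is the barrier of this step, and what exactly does that number mean?

Let us begin with the drawing: `COC/[CH:6]=[CH:2]/[CH:5]=[CH2:8].C[C:7]([N+](=O)[O-])=[CH2:9]>>COC[C@H:6]1[CH:2]=[CH:5][CH2:8][C@:7](C)([N+](=O)[O-])[CH2:9]1`. The diene is the chain C6, C2, C5, C8. Its end carbon C6 carries a methoxymethyl group, and its other end, C8, is a bare methylene. In the dienophile, C7 carries a methyl group and a nitro group, and C9 is a bare methylene end. Two bonds form, C8-C7 and C6-C9, and they close a six-membered ring. C5-C2 rises to a double bond, while C8-C5, C2-C6 and C7-C9 each drop to a single bond.

As drawn, from left to right, this step is a Diels-Alder reaction.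

Before any calculation, we can ask what the structures alone would lead someone to guess. The forecaster reasoned that the nitro group would make the dienophile electron poor. It expected the ether side chain to make the diene somewhat electron rich. The forecaster reasoned that this charge-transfer component would lower the barrier below that of an unactivated pair. The forecaster reasoned that trading two pi bonds for two sigma bonds should be strongly exothermic. It expected the quaternary carbon bearing the nitro group to give some of that energy back, and it expected the nitro group's lost conjugation to do the same.

Now for the number itself. The transition state we are discussing is the exo one, and its reacting atoms form a ring of six. A barrier means something once its setting is named: the setting, unless another is named: electronic energy, ωB97M-V/def2-TZVP//B3LYP-D3(BJ)/def2-SVP, the gas phase, with a barrier measured from the separated molecules. The calculation finds a barrier of 16.2 kcal/mol in electronic energy above the separated molecules at ωB97M-V/def2-TZVP//B3LYP-D3(BJ)/def2-SVP in the gas phase. The blind forecast of 17.0 kcal/mol for the barrier in electronic energy above the separated molecules at ωB97M-V/def2-TZVP//B3LYP-D3(BJ)/def2-SVP in the gas phase came out 0.8 kcal/mol too high, which counts as a hit.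

The method comes next: keeping the structures of the saddle point and of the minima on both sides as B3LYP-D3(BJ)/def2-SVP gave them, the barrier in electronic energy above the separated molecules in the gas phase is 8.8 kcal/mol at B3LYP-D3(BJ)/def2-SVP, 8.3 kcal/mol at B3LYP-D3(BJ)/6-31G(d), 12.6 kcal/mol at M06-2X/6-311+G(d,p), 10.9 kcal/mol at PBE0-D3(BJ)/def2-TZVP and 16.2 kcal/mol at ωB97M-V/def2-TZVP. Each of these can then be set against the method that produced the structures. With B3LYP-D3(BJ)/def2-SVP as the reference, B3LYP-D3(BJ)/6-31G(d)//B3LYP-D3(BJ)/def2-SVP moves the barrier, counted from the separated molecules, by no more than 0.5 kcal/mol, in electronic energy in the gas phase: the two values count as about the same. Next, with B3LYP-D3(BJ)/def2-SVP as the reference, M06-2X/6-311+G(d,p)//B3LYP-D3(BJ)/def2-SVP gives a barrier, counted from the separated molecules, that is 3.8 kcal/mol higher, in electronic energy in the gas phase. And with B3LYP-D3(BJ)/def2-SVP as the reference, PBE0-D3(BJ)/def2-TZVP//B3LYP-D3(BJ)/def2-SVP gives a barrier, counted from the separated molecules, that is 2.1 kcal/mol higher, in electronic energy in the gas phase.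

Last, let us see where the step leads. The path has a reaction energy of -42.3 kcal/mol in electronic energy between the minima at the two ends of the path at ωB97M-V/def2-TZVP//B3LYP-D3(BJ)/def2-SVP in the gas phase. It also has a reaction energy of -38.5 kcal/mol in electronic energy between the minima at the two ends of the path at B3LYP-D3(BJ)/def2-SVP in the gas phase. The step has a reaction energy of -50.0 kcal/mol in electronic energy between the separate, relaxed molecules of the two sides at ωB97M-V/def2-TZVP//B3LYP-D3(BJ)/def2-SVP in the gas phase. The blind forecast of -38.0 kcal/mol for the reaction energy in electronic energy between the separate, relaxed molecules of the two sides at ωB97M-V/def2-TZVP//B3LYP-D3(BJ)/def2-SVP in the gas phase came out 12.0 kcal/mol too high.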